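`O=[C:3]=[CH:2]/[CH:9]=[CH:7]\[CH:8]=[CH:6]\Oc1ccccc1`

Look at the two ends of this chain. C3 is the ketene carbon, with its oxygen on one side and C2 on the other, and C2 bears a hydrogen. At the far end, C6 carries the phenoxy group and a hydrogen, and its neighbour C8 bears a hydrogen. Here is the reaction as drawn: `O=[C:3]=[CH:2]/[CH:9]=[CH:7]\[CH:8]=[CH:6]\Oc1ccccc1>>O=[C:3]1[CH:2]=[CH:9][CH:7]=[CH:8][C@H:6]1Oc1ccccc1`.

As drawn, from left to right, this step is a six-electron ring closure of a dienylketene to a cyclohexa-2,4-dienone.

What do you read off the drawing? C3-C6 is the new bond. C2-C9 and C7-C8 each rise to a double bond, while C3-C2, C9-C7 and C8-C6 each drop to a single bond. The product as drawn has a six-membered ring, and the phenoxy group sits on the ring carbon next to the carbonyl carbon.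

The saddle point and the minima on both sides were optimised at B3LYP-D3(BJ)/def2-SVP. Every other level you meet today is a single point on those geometries. Two questions are open. How high is this saddle point above the reactant, and how far does that number differ from level to level?

For everything that comes, note that energies are given in electronic energy at B3LYP-D3(BJ)/def2-SVP in the gas phase, unless something else is named, and a barrier is counted from the reactant at its lowest located minimum. What, then, is the height at the geometry's own level? The calculation finds a 12.4 kcal/mol barrier in electronic energy above the reactant at its lowest located minimum at B3LYP-D3(BJ)/def2-SVP in the gas phase. The step itself comes with a reaction energy of -16.8 kcal/mol in electronic energy between the separate, relaxed molecules of the two sides at B3LYP-D3(BJ)/def2-SVP in the gas phase.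

Now for the next level. What does it make of the same saddle point? Here you get a 15.9 kcal/mol barrier in electronic energy above the reactant at its lowest located minimum at B3LYP/def2-SVP//B3LYP-D3(BJ)/def2-SVP in the gas phase. Going from B3LYP-D3(BJ)/def2-SVP to B3LYP/def2-SVP//B3LYP-D3(BJ)/def2-SVP, in electronic energy in the gas phase, raises the barrier, counted from the reactant at its lowest located minimum, by 3.4 kcal/mol. For the step as a whole, this level yields a reaction energy of -13.3 kcal/mol in electronic energy between the separate, relaxed molecules of the two sides at B3LYP/def2-SVP//B3LYP-D3(BJ)/def2-SVP in the gas phase.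

On to another functional. Its answer is an 11.8 kcal/mol barrier in electronic energy above the reactant at its lowest located minimum at PBE0-D3(BJ)/def2-SVP//B3LYP-D3(BJ)/def2-SVP in the gas phase. Going from B3LYP-D3(BJ)/def2-SVP to PBE0-D3(BJ)/def2-SVP//B3LYP-D3(BJ)/def2-SVP, in electronic energy in the gas phase, moves the barrier, counted from the reactant at its lowest located minimum, by 0.6 kcal/mol, which counts as about the same. The two sides of the step are separated by a reaction energy of -19.9 kcal/mol in electronic energy between the separate, relaxed molecules of the two sides at PBE0-D3(BJ)/def2-SVP//B3LYP-D3(BJ)/def2-SVP in the gas phase.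

What happens when only the basis set is changed? Take PBE0-D3(BJ)/def2-TZVP, and you have a 12.8 kcal/mol barrier in electronic energy above the reactant at its lowest located minimum at PBE0-D3(BJ)/def2-TZVP//B3LYP-D3(BJ)/def2-SVP in the gas phase. Going from B3LYP-D3(BJ)/def2-SVP to PBE0-D3(BJ)/def2-TZVP//B3LYP-D3(BJ)/def2-SVP, in electronic energy in the gas phase, moves the barrier, counted from the reactant at its lowest located minimum, by 0.3 kcal/mol, which counts as about the same. The step now carries a reaction energy of -17.4 kcal/mol in electronic energy between the separate, relaxed molecules of the two sides at PBE0-D3(BJ)/def2-TZVP//B3LYP-D3(BJ)/def2-SVP in the gas phase.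

One functional remains. Its result for the saddle point is a 14.7 kcal/mol barrier in electronic energy above the reactant at its lowest located minimum at ωB97X-D/def2-SVP//B3LYP-D3(BJ)/def2-SVP in the gas phase. Going from B3LYP-D3(BJ)/def2-SVP to ωB97X-D/def2-SVP//B3LYP-D3(BJ)/def2-SVP, in electronic energy in the gas phase, raises the barrier, counted from the reactant at its lowest located minimum, by 2.3 kcal/mol. And for the step as a whole, you finish with a reaction energy of -20.2 kcal/mol in electronic energy between the separate, relaxed molecules of the two sides at ωB97X-D/def2-SVP//B3LYP-D3(BJ)/def2-SVP in the gas phase.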